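On seeing the two structures, the forecaster judged the electronic match poor. The reaction as drawn is `COC(=O)[c:1]1c(=O)o[cH:8][cH:3][cH:2]1.C/[CH:9]=[CH:6]/C(F)(F)F>>COC(=O)[C@:1]12C(=O)O[C@H:8]([CH:3]=[CH:2]1)[C@@H:9](C)[C@@H:6]2C(F)(F)F`. The step drawn here, read from left to right, is a Diels-Alder reaction of a 2-pyrone with an alkene. Partner A is `COC(=O)[c:1]1[cH:2][cH:3][cH:8]oc1=O`, which bears C1, C2, C3 and C8, and partner B is `C/[CH:9]=[CH:6]/C(F)(F)F`, which bears C6 and C9. The ring of partner A has six atoms, five carbons and one oxygen. In partner A, C1 bears the ester group and stands next to the lactone carbonyl, while C8 is bonded to the ring oxygen. In partner B, C6 bears the trifluoromethyl group and C9 bears the methyl group. Two bonds form, C1-C6 and C8-C9. C2-C3 rises to a double bond, while C1-C2, C3-C8 and C6-C9 each drop to a single bond. The product keeps the lactone group as a bridge between C1 and C8.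

The forecaster reasoned that the lactone carbonyl and the ester group left partner A electron-poor. It reasoned that the trifluoromethyl group drained partner B as well. Two electron-poor partners should interact weakly, and the lost aromatic character of the pyrone ring should add to the cost. The forecaster concluded that the barrier should stand above that of a well-matched pair. The forecaster argued that C8 was the more electrophilic end of the pyrone. It argued that C9 was the more electron-rich end of the alkene, which is probably mistaken, as the methyl and trifluoromethyl groups both shift the π electrons towards C6. On the forecaster's premise, C8 and C9 should approach closest at the transition state. C1-C6 between the ester-bearing carbon and the trifluoromethyl-bearing carbon should stay distinctly longer. The forecaster assumed a thermoneutral to mildly exothermic reaction with both bonds still long and the ring only partly changed. It concluded that the transition state should be neither early nor late but central.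

In the calculation, the path runs in one stage, with a single imaginary frequency of 479i cm-1 at the saddle point. The geometry of that saddle point comes next. Bond orders are Wiberg bond orders in the IAO basis and charges are IAO charges, at B3LYP-D3(BJ)/def2-SVP. The optimised structure has a C8-C9 distance of 2.12 Å at the transition state; the forecast of 2.15 Å for C8-C9 came out 0.03 Å too long, which counts as a hit. The other new bond appears with a C1-C6 distance of 2.30 Å; the forecast of 2.45 Å for C1-C6 came out 0.15 Å too long, which counts as a hit. The finished bonds in the product have a C1-C6 distance of 1.57 Å at the product end of the path and a C8-C9 distance of 1.55 Å. The motion across the saddle point divides between the two bonds: C1-C6 makes up 35% of the stretching of the two forming bonds in the imaginary mode, and C8-C9 makes up 65% of the stretching of the two forming bonds in the imaginary mode. The two new bonds show a synchronicity of 0.91 at the transition state.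

The frontier orbitals of the separate molecules are the next question. Partner A has the HOMO of partner A at -6.9 eV at B3LYP-D3(BJ)/def2-SVP and the LUMO of partner A at -2.5 eV at B3LYP-D3(BJ)/def2-SVP. Partner B has the HOMO of partner B at -7.8 eV at B3LYP-D3(BJ)/def2-SVP and the LUMO of partner B at -0.6 eV at B3LYP-D3(BJ)/def2-SVP. The gap from the HOMO of partner A to the LUMO of partner B at B3LYP-D3(BJ)/def2-SVP, 6.4 eV, is larger than the gap from the HOMO of partner B to the LUMO of partner A at B3LYP-D3(BJ)/def2-SVP, 5.4 eV.

Now the energies. Energies are given in electronic energy at B3LYP-D3(BJ)/def2-TZVP//B3LYP-D3(BJ)/def2-SVP in the gas phase, unless something else is named, and a barrier is counted from the complex of the two partners. The overall step has a reaction energy in electronic energy between the minima at the two ends of the path at B3LYP-D3(BJ)/def2-TZVP//B3LYP-D3(BJ)/def2-SVP in the gas phase that comes to -10.4 kcal/mol. Distortion and interaction come next, as two separate contributions to the climb. The 23.5 kcal/mol of electronic energy to distort partner A, the 16.8 kcal/mol of electronic energy to distort partner B and the electronic interaction energy of -24.5 kcal/mol between them add up to the barrier of 15.8 kcal/mol in electronic energy above the separated molecules at B3LYP-D3(BJ)/def2-SVP in the gas phase. The calculation arrives at a 29.1 kcal/mol barrier in electronic energy above the complex of the two partners at B3LYP-D3(BJ)/def2-TZVP//B3LYP-D3(BJ)/def2-SVP in the gas phase; the blind forecast of 27.0 kcal/mol for the barrier in electronic energy above the complex of the two partners at B3LYP-D3(BJ)/def2-TZVP//B3LYP-D3(BJ)/def2-SVP in the gas phase came out 2.1 kcal/mol too low.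

The last question is where the saddle point lies along the path. The two new bonds stand at a C1-C6 bond order of 0.34 at the transition state and a C8-C9 bond order of 0.42. Inside the ring of partner A the calculation has a C1-C2 bond order of 1.32, a C3-C8 bond order of 1.32 and a C2-C3 bond order of 1.51. The alkene of partner B shows a C6-C9 bond order of 1.42. C1-C6 has covered 36% of the way to its product bond order, and C8-C9 has covered 43% of the way to its product bond order. The two forming bonds have made 40% of their change in bond order on average; the blind forecast that the transition state would be central does not hold: the transition state is early. On the same geometries the more reliable ωB97M-V/def2-TZVP gives this step a barrier of 28.7 kcal/mol above the complex of the two partners and a reaction energy of -23.5 kcal/mol.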